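Bonds to make in `COC(=O)[C:6](C)=[N+:3]=[N-:4].CC[C:7](C)=[S:5]>>CC[C@@:7]1(C)[N:4]=[N:3][C@:6](C)(C(=O)OC)[S:5]1`: C6-S5 and N4-C7. C6-N3 drops to a single bond and S5-C7 drops to a single bond, while N3-N4 is drawn double on both sides. The step drawn here, read from left to right, is a 1,3-dipolar cycloaddition of a diazo compound to a thiocarbonyl group. Partner A is `COC(=O)[C:6](C)=[N+:3]=[N-:4]`, which bears N3, N4 and C6, and partner B is `CC[C:7](C)=[S:5]`, which bears S5 and C7.

Now the substituents. C6 carries a methyl group and the methyl ester group, and C7 carries a methyl group and an ethyl group. In the product C6 is joined to S5 and C7 to N4, so a ring of five atoms closes, made up of C7, N4, N3, C6 and S5. Both new bonds end on a carbon that bears two groups.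

Questions to work through, in this order. How long are the new bonds at the saddle point? Which of them has come further? Which partner hands over electrons, and what does it cost to bend each one into shape? How high is the climb, and where does the step end?

The optimised saddle point has 2.48 Å for C6-S5 and 2.13 Å for N4-C7 at the transition state. The finished ring has C6-S5 measuring 1.85 Å at the product end of the path and N4-C7 measuring 1.48 Å.

Terms for the next part: by bond order is meant the Wiberg bond order in the IAO basis, by charge the IAO charge, at B3LYP-D3(BJ)/def2-SVP. The saddle point carries a C6-S5 bond order of 0.31 at the transition state and an N4-C7 bond order of 0.36. Among the old bonds, it has a C6-N3 bond order of 1.28, an S5-C7 bond order of 1.47 and an N3-N4 bond order of 2.24. In terms of progress, C6-S5 stands at 33% of its change in bond order, and N4-C7 stands at 36% of its change in bond order. Comparing the two directly, at the transition state, N4-C7 and C6-S5 are about equally far along. On the position of the saddle point, the transition state is early, and along the path the bonds change in one stage.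

Next, the electrons. In the calculation, partner A has given up 0.13 e of charge at the transition state, and partner B has taken up 0.13 e of charge at the transition state. Atom by atom, the path starts with -0.11 e on C6 at the reactant end of the path and comes to 0.01 e on C6 at the transition state. The nitrogen end starts with -0.12 e on N4 at the reactant end of the path and comes to -0.07 e on N4 at the transition state. And the frontier orbitals? Here, the gap from the HOMO of partner B to the LUMO of partner A at B3LYP-D3(BJ)/def2-SVP, 4.0 eV, is smaller than the gap from the HOMO of partner A to the LUMO of partner B at B3LYP-D3(BJ)/def2-SVP, 4.5 eV.

Energies from here on: energies are given in electronic energy at ωB97M-V/def2-TZVP//B3LYP-D3(BJ)/def2-SVP in the gas phase and a barrier is counted from the complex of the two partners, unless something else is named. Turning to the cost of bending, the electronic distortion energy of partner B at B3LYP-D3(BJ)/def2-SVP in the gas phase, 6.2 kcal/mol, is smaller than that of partner A, 17.0 kcal/mol. Against that cost stands an electronic interaction energy of -20.8 kcal/mol between the two distorted partners at the transition state at B3LYP-D3(BJ)/def2-SVP in the gas phase.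

How high is the climb? The calculation gives a barrier that comes to 12.0 kcal/mol in electronic energy above the complex of the two partners at ωB97M-V/def2-TZVP//B3LYP-D3(BJ)/def2-SVP in the gas phase. The step ends with a -25.4 kcal/mol reaction energy in electronic energy between the minima at the two ends of the path at ωB97M-V/def2-TZVP//B3LYP-D3(BJ)/def2-SVP in the gas phase.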